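What does "the barrier" of this step mean, and how high is it?

Let us begin with the drawing and take your question slowly: `FC(F)/[CH:3]=[CH:1]/[CH:6]=[CH:5]/CCCC[CH:2]=[CH2:8]>>FC(F)[C@@H:3]1[CH2:8][C@H:2]2CCCC[C@@H:5]2[CH:6]=[CH:1]1`. The difluoromethyl group sits on C3, which is doubly bonded to C1. C1 is bonded to C6, and C6 is doubly bonded to C5. C5 carries a tether of four methylene groups, and the tether ends at C2, the inner carbon of a vinyl group whose outer carbon is C8.

As drawn, from left to right, this step is an intramolecular Diels-Alder reaction.

C5-C2 forms and C3-C8 forms. C6-C1 rises to a double bond, while C5-C6, C1-C3 and C2-C8 each drop to a single bond. The product as drawn holds two fused six-membered rings. The transition state in question has a trans ring fusion.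

Before any number, what would one expect from these structures? The forecaster judged the vinyl group to be an unactivated partner. The forecaster expected the difluoromethyl group to disturb the diene only weakly. The forecaster reasoned that the tether should cost little, because it would close a six-membered ring. The forecaster expected a barrier typical of unactivated tethered reactions. For the reaction energy, the forecaster reasoned that turning two pi bonds into two sigma bonds should be strongly exothermic, and that the new rings should bring no penalty.

Now the word itself needs fixing. Unless something else is named, an energy here is an electronic energy at ωB97M-V/def2-TZVP on geometries from B3LYP-D3(BJ)/def2-SVP in the gas phase, and a barrier is counted from the reactant at its lowest located minimum. Counted in this way, the calculation finds a 25.7 kcal/mol barrier in electronic energy above the reactant at its lowest located minimum at ωB97M-V/def2-TZVP//B3LYP-D3(BJ)/def2-SVP in the gas phase. The blind forecast of 27.0 kcal/mol for the barrier in electronic energy above the reactant at its lowest located minimum at ωB97M-V/def2-TZVP//B3LYP-D3(BJ)/def2-SVP in the gas phase came out 1.3 kcal/mol too high, which counts as a hit.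

Next, keep the structures and vary the method. With the saddle point and the minima on both sides kept as optimised at B3LYP-D3(BJ)/def2-SVP, the barrier in electronic energy above the reactant at its lowest located minimum in the gas phase comes to 18.4 kcal/mol at B3LYP-D3(BJ)/def2-SVP, 18.6 kcal/mol at B3LYP-D3(BJ)/6-31G(d), 22.0 kcal/mol at ωB97X-D/def2-SVP, 27.2 kcal/mol at ωB97X-D/def2-TZVP and 25.7 kcal/mol at ωB97M-V/def2-TZVP. Three of these levels can be set against the one that made the geometries. For the first, going from B3LYP-D3(BJ)/def2-SVP to B3LYP-D3(BJ)/6-31G(d)//B3LYP-D3(BJ)/def2-SVP, in electronic energy in the gas phase, moves the barrier, counted from the reactant at its lowest located minimum, by 0.3 kcal/mol, which counts as about the same. For the second, going from B3LYP-D3(BJ)/def2-SVP to ωB97X-D/def2-SVP//B3LYP-D3(BJ)/def2-SVP, in electronic energy in the gas phase, raises the barrier, counted from the reactant at its lowest located minimum, by 3.7 kcal/mol. For the third, going from B3LYP-D3(BJ)/def2-SVP to ωB97X-D/def2-TZVP//B3LYP-D3(BJ)/def2-SVP, in electronic energy in the gas phase, raises the barrier, counted from the reactant at its lowest located minimum, by 8.8 kcal/mol.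

Where does the step lead? The path ends at a reaction energy in electronic energy between the minima at the two ends of the path at ωB97M-V/def2-TZVP//B3LYP-D3(BJ)/def2-SVP in the gas phase that comes to -49.3 kcal/mol. The calculation also holds a reaction energy in electronic energy between the minima at the two ends of the path at B3LYP-D3(BJ)/def2-SVP in the gas phase that comes to -46.4 kcal/mol. Beside these stands a reaction energy in electronic energy between the separate, relaxed molecules of the two sides at ωB97M-V/def2-TZVP//B3LYP-D3(BJ)/def2-SVP in the gas phase that comes to -44.7 kcal/mol. The blind forecast of -38.0 kcal/mol for the reaction energy in electronic energy between the separate, relaxed molecules of the two sides at ωB97M-V/def2-TZVP//B3LYP-D3(BJ)/def2-SVP in the gas phase came out 6.7 kcal/mol too high.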